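The forecaster could see the drawn structures of this step and the bonds that change. It could see no energy, no distance and no bond order.

The step as drawn is `CC(C)[C:3]1=[CH:7][CH:2]=[CH:6][CH2:9][S:8]1>>CC(C)[C:3](/[CH:7]=[CH:2]\[CH:6]=[CH2:9])=[S:8]`.

The left side is a six-membered ring with one sulfur atom, and an isopropyl group stands on the ring carbon next to sulfur. In the labels, C3 carries the isopropyl group, and S8 joins C3 to the methylene carbon C9. On the right the ring is gone and the chain is open. S8-C9 breaks. S8-C3 rises to a double bond, and C7-C3 drops to a single bond. C2-C7 rises to a double bond, C6-C2 drops to a single bond, and C9-C6 rises to a double bond.

As drawn, from left to right, this step is a six-electron ring opening of a 2H-thiopyran, in which the bond from sulfur to the saturated ring carbon breaks, to an open-chain thiocarbonyl compound with a cis middle double bond.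

Which end of the path should lie lower? The forecaster reasoned that the ring should lie below the open thiocarbonyl compound. It argued that a carbon-sulfur double bond would carry a weak pi bond. The ring opening should therefore be clearly uphill.

What should that mean for the climb and for the saddle point? The forecaster judged the barrier from that gap between the two ends. It also reasoned that the reorganization of the pi electrons around the ring would not come free. An uphill step of this kind should have a transition state displaced toward the product, and that would make it late. The forecaster expected S8-C9 to stretch beyond a normal carbon-sulfur single bond before the pi system had reorganized. It reasoned that a sulfur-carbon bond would be long and soft.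

How high is the climb in the calculation? What follows is electronic energy at ωB97M-V/def2-TZVP on geometries from B3LYP-D3(BJ)/def2-SVP in the gas phase, with each barrier counted from the minimum at the reactant end of the path, wherever nothing else is named.

The step comes with a 26.5 kcal/mol reaction energy at ωB97M-V/def2-TZVP//B3LYP-D3(BJ)/def2-SVP in the gas phase, in electronic energy, between the minima at the two ends of the path. The ring opening needs a barrier of 33.4 kcal/mol at ωB97M-V/def2-TZVP//B3LYP-D3(BJ)/def2-SVP in the gas phase, in electronic energy, above the minimum at the reactant end of the path. The blind forecast of 33.0 kcal/mol for the barrier in electronic energy above the minimum at the reactant end of the path at ωB97M-V/def2-TZVP//B3LYP-D3(BJ)/def2-SVP in the gas phase proved 0.4 kcal/mol too low, which counts as a hit.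

How far apart do the two atoms of the breaking bond come? The intact ring has an S8-C9 distance of 1.83 Å at the reactant end of the path. The optimised saddle structure has an S8-C9 distance of 2.60 Å at the transition state. The forecast of 2.45 Å for S8-C9 proved 0.15 Å too short, which counts as a hit.

What charges do the two atoms carry on the way? The charges are IAO charges and the bond orders are of Wiberg's kind, in the IAO basis, at B3LYP-D3(BJ)/def2-SVP. For sulfur the calculation has a charge of 0.15 e on S8 at the reactant end of the path, set against a charge of -0.06 e on S8 at the transition state. For the methylene carbon it has a charge of -0.32 e on C9 at the reactant end of the path, set against a charge of -0.21 e on C9 at the transition state.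

How far has each bond come at the saddle point? The saddle point shows an S8-C9 bond order of 0.32. S8-C9 stands at 74% of its change in bond order. Around the ring stand an S8-C3 bond order of 1.55, a C9-C6 bond order of 1.57 and a C2-C7 bond order of 1.49. Beside these come a C6-C2 bond order of 1.32 and a C7-C3 bond order of 1.31. Along the path the bonds change in one stage. The blind forecast that the transition state would be late holds: the saddle point is late.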